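Every bond stays in place across this step, and the start and the end carry the same drawing: `O=C(Nc1nc2c(cc1)cccc2)c1n[n:4][n:1](-[c:7]2[cH:3]ccc[c:9]2[F:6])[c:5]1[CH3:2]`. Behind the energies and geometries stands a neural network potential named OrbMol v2. Here is how I read the shape before looking at any result. The molecule is a chain of parts: a quinoline, an amide, a triazole and a benzene ring. The amide nitrogen sits on the quinoline carbon bonded to that ring's nitrogen, and the amide carbonyl carbon sits on the triazole carbon bonded to C5. The triazole holds N1, N4 and a third nitrogen in an unbroken row, with N4 in the middle. N1 carries the benzene ring through C7, and that bond is the axis of the motion. The amide and the quinoline ride along on the triazole, and I leave them aside here. In the benzene ring, C3 and C9 are the atoms bonded to C7, and the remaining ring carbons run between them, each with its hydrogen. The step is a biaryl-type turn through the plane. Now read the edges of both rings. Around N1-C7, N4 is bare, C5 bears a methyl group, C3 bears a hydrogen and C9 bears a fluorine. Going through the plane brings C5 past C3 and N4 past C9.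

That leaves the drawing with several open matters. What angle do the ring planes make at the outset, at the top and at the finish? What does the torsion read at the top? How near do H2 and H3 come on the side of C3? How near do N4 and F6 come on the other side? Does the N1-C7 bond stretch, and does the angle at C7 open? How much energy does the passage cost, and does the end sit level with the start?

Here are the answers, in the order of those questions. At the top the angle between the two ring planes comes to 0°; it is about 55° at the outset and about 55° at the finish. The torsion angle C5-N1-C7-C9 is 180° at the top. At the top, where C5 meets C3, H2···H3 is down to 2.06 Å. Where N4 passes C9, N4···F6 closes to 2.56 Å at the top. N1-C7 reads 1.43 Å at the top, against 1.42 Å at the outset and 1.42 Å at the finish. The angle N1-C7-C9 moves from 121° through 122° at the top to 121°. The potential was built to copy ωB97M-V in def2-TZVPD. Now for the energies. Barriers start from the starting minimum, in gas-phase electronic energy. The path over the turn passes through a saddle point 9.1 kcal/mol above the start. The barrier comes from one initial conformer. The end lies at 0.0 kcal/mol against the start, which counts as level. The passage with C5 facing C9 was not computed.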